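`[H]/[N:6]=[CH:2]\[CH2:9][CH:3](O)[CH3:7]`

At the saddle point the reacting atoms close a ring of six: N6, C2, C9, C3, C7 and the migrating hydrogen H7. The starting material `[H]/[N:6]=[CH:2]\[CH2:9][CH:3](O)[CH3:7]` carries an imine nitrogen N6 doubly bonded to C2, a methylene carbon C9 joining C2 to the carbinol carbon C3, and a methyl carbon C7 on C3 that holds H7. The changes can be read off by going round that ring. N6-H7 forms, C7-H7 breaks, and C3-C9 breaks, so the chain is cut into two fragments. In the drawn structures C3-C7 rises to a double bond, C9-C2 rises to a double bond, and C2-N6 drops to a single bond. The fragments are the enol `C=CO` and the enamine `C=CN`, the latter bearing the transferred hydrogen on nitrogen.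

The saddle point and the minima on both sides of it were optimised at B3LYP-D3(BJ)/def2-SVP in the gas phase; the two other levels considered are single points on those geometries. What this case can show is limited to one thing: how the number attached to this single step moves when the level is exchanged. How high is the climb from the reactant minimum to the six-membered arrangement? By what amount does each of the other two levels displace it? One convention applies throughout: unless something else is named, an energy here is an electronic energy at B3LYP-D3(BJ)/def2-SVP in the gas phase, and a barrier is counted from the minimum at the reactant end of the path.

The displacements are taken up ahead of the absolute values. For the second level in the series, set against B3LYP-D3(BJ)/def2-SVP, M06-2X/def2-TZVP//B3LYP-D3(BJ)/def2-SVP raises the barrier, counted from the minimum at the reactant end of the path, by 6.3 kcal/mol, both in electronic energy in the gas phase. For the third, set against B3LYP-D3(BJ)/def2-SVP, ωB97M-V/def2-TZVP//B3LYP-D3(BJ)/def2-SVP raises the barrier, counted from the minimum at the reactant end of the path, by 7.8 kcal/mol, both in electronic energy in the gas phase.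

With the displacements in hand, the absolute values can be set out in the same sequence of levels. According to the calculation, the barrier in electronic energy above the minimum at the reactant end of the path in the gas phase, always with the saddle point and the minima on both sides as optimised at B3LYP-D3(BJ)/def2-SVP, comes to 53.9 kcal/mol at B3LYP-D3(BJ)/def2-SVP, 60.2 kcal/mol at M06-2X/def2-TZVP and 61.7 kcal/mol at ωB97M-V/def2-TZVP.

There remains the energy balance between the intact chain and the pair of fragments. At the geometry's own level the calculation gives a reaction energy of 17.7 kcal/mol in electronic energy between the minima at the two ends of the path at B3LYP-D3(BJ)/def2-SVP in the gas phase. The second level yields a reaction energy of 19.2 kcal/mol in electronic energy between the minima at the two ends of the path at M06-2X/def2-TZVP//B3LYP-D3(BJ)/def2-SVP in the gas phase. The third level yields a reaction energy of 20.0 kcal/mol in electronic energy between the minima at the two ends of the path at ωB97M-V/def2-TZVP//B3LYP-D3(BJ)/def2-SVP in the gas phase.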